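What sits on the atoms that react, and what has to change? The step as drawn is `C[C:3]1=[CH:7]CC[CH:1]=[CH:5]1.NC(=O)[CH:6]=[CH2:8]>>C[C:3]1=[CH:5][C@@H:1]2CC[C@H:7]1[C@H:6](C(N)=O)[CH2:8]2`. On the six-membered carbon ring, C3 carries a methyl group and stands next to C7, one end of the diene; C1 is the other end and bears only hydrogen. On the open partner, C6 bears the carbamoyl group, and C8 is a plain methylene end. Two bonds form, C7-C6 and C1-C8. C3-C5 rises to a double bond, while C7-C3, C5-C1 and C6-C8 each drop to a single bond. As drawn, from left to right, this step is a Diels-Alder reaction.

How high should the climb be, judging from these structures alone? The forecaster reasoned that the ring would already hold the diene in the shape it needs. The forecaster expected the amide to give the dienophile only moderate activation. From those two points it guessed a value for the barrier. The forecaster expected a strongly exothermic step because two pi bonds would become two sigma bonds. It expected the bicyclic product to give some of that back.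

But a barrier of what kind, and counted from where? One convention comes first: unless something else is named, an energy here is an electronic energy at ωB97M-V/def2-TZVP on geometries from B3LYP-D3(BJ)/def2-SVP in the gas phase and a barrier is counted from the separated molecules. The calculation finds a barrier that comes to 17.5 kcal/mol in electronic energy above the separated molecules at ωB97M-V/def2-TZVP//B3LYP-D3(BJ)/def2-SVP in the gas phase. The blind forecast of 22.0 kcal/mol for the barrier in electronic energy above the separated molecules at ωB97M-V/def2-TZVP//B3LYP-D3(BJ)/def2-SVP in the gas phase turned out 4.5 kcal/mol too high.

What happens once the nuclei are allowed to vibrate? Next comes a barrier that comes to 19.4 kcal/mol in electronic energy with zero-point energy above the separated molecules at ωB97M-V/def2-TZVP//B3LYP-D3(BJ)/def2-SVP in the gas phase. The enthalpy of activation is the enthalpy difference between the saddle point and the starting point, with zero-point and thermal energy included. The computed value is a barrier that comes to 18.6 kcal/mol in enthalpy above the separated molecules at ωB97M-V/def2-TZVP//B3LYP-D3(BJ)/def2-SVP in the gas phase.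

Does free energy tell another story? The harmonic treatment yields a barrier that comes to 32.7 kcal/mol in free energy (harmonic, 1 atm) above the separated molecules at ωB97M-V/def2-TZVP//B3LYP-D3(BJ)/def2-SVP in the gas phase. Treating the low modes differently brings a barrier that comes to 33.1 kcal/mol in free energy (low modes after Grimme, 1 atm) above the separated molecules at ωB97M-V/def2-TZVP//B3LYP-D3(BJ)/def2-SVP in the gas phase. A change of standard state gives a barrier that comes to 30.8 kcal/mol in free energy (harmonic, 1 M) above the separated molecules at ωB97M-V/def2-TZVP//B3LYP-D3(BJ)/def2-SVP in the gas phase. Both changes at once give a barrier that comes to 31.3 kcal/mol in free energy (low modes after Grimme, 1 M) above the separated molecules at ωB97M-V/def2-TZVP//B3LYP-D3(BJ)/def2-SVP in the gas phase.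

All of these start from the separated molecules. What if the count starts from the complex instead? The calculation then has a barrier that comes to 22.8 kcal/mol in electronic energy above the complex of the two partners at ωB97M-V/def2-TZVP//B3LYP-D3(BJ)/def2-SVP in the gas phase. The same zero offers a barrier that comes to 26.3 kcal/mol in free energy (harmonic, 1 M) above the complex of the two partners at ωB97M-V/def2-TZVP//B3LYP-D3(BJ)/def2-SVP in the gas phase.

And how do the two zeros compare with the method used for the geometries? Counted from the complex of the two partners the barrier in electronic energy at B3LYP-D3(BJ)/def2-SVP in the gas phase is 7.5 kcal/mol higher than counted from the separated molecules. Keep basis-set superposition in mind: with a double-zeta basis, partners that sit close use each other's basis functions, so the complex and the saddle point both come out a few kcal/mol too low relative to the separated molecules.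

Where does the step lead? The two sides show a -39.9 kcal/mol reaction energy in electronic energy between the separate, relaxed molecules of the two sides at ωB97M-V/def2-TZVP//B3LYP-D3(BJ)/def2-SVP in the gas phase. The blind forecast of -33.0 kcal/mol for the reaction energy in electronic energy between the separate, relaxed molecules of the two sides at ωB97M-V/def2-TZVP//B3LYP-D3(BJ)/def2-SVP in the gas phase turned out 6.9 kcal/mol too high. The path has a -34.0 kcal/mol reaction energy in electronic energy between the minima at the two ends of the path at ωB97M-V/def2-TZVP//B3LYP-D3(BJ)/def2-SVP in the gas phase. The geometry method has a -30.8 kcal/mol reaction energy in electronic energy between the minima at the two ends of the path at B3LYP-D3(BJ)/def2-SVP in the gas phase.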